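In `[O:9]=[CH2:6].C[CH2:2][CH:7](CN)[OH:8]>>NC[CH:7]=[O:8].C[CH2:2][CH2:6][OH:9]`, C6 of formaldehyde carries two hydrogens and a double bond to O9, while C7 of the amino alcohol carries a hydroxyl group (O8-H8), an aminomethyl group, one hydrogen and an ethyl group attached through its methylene carbon C2. A carbon-carbon bond forms, a hydrogen-oxygen bond forms, a carbon-carbon bond breaks, a hydrogen-oxygen bond breaks, a carbon-oxygen single bond becomes a double bond and a carbon-oxygen double bond becomes a single bond: this step and the other members of its class, steps that start from two molecules, taken from a public data set and computed anew, share this pattern of bonds. Membership goes by the changing bonds and by which of them share an atom, not by what else the molecules bear; the largest member has 10 non-hydrogen atoms. The two reactants are an aldehyde and a secondary alcohol, and the primary amino group of the alcohol stands on the carbon next to C7. The C2-C7 bond breaks and the new C6-C2 bond forms, which hands the ethyl group from C7 to the formaldehyde carbon. The H8-O8 bond breaks and the new O9-H8 bond forms, which hands the hydroxyl hydrogen from one oxygen to the other. C7-O8 rises to a double bond, and C6-O9 drops to a single bond. At the saddle point the reacting atoms C2, C6, O9, H8, O8 and C7 form a ring of six atoms. New in the products are an aldehyde group at C7, which now bears one hydrogen and the aminomethyl group, and a hydroxyl group at C6, which now bears two hydrogens and the ethyl group. In this class two molecules meet at the saddle point; level, geometries and harmonic frequencies: B3LYP-D3(BJ)/def2-SVP; ideal gases, 298.15 K, 1 atm each; barriers count from the separated molecules. A Gibbs free energy of activation adds to the electronic barrier the changes in zero-point energy, thermal enthalpy and, times minus the temperature, entropy. In electronic energy the barrier is 58.2 kcal/mol, in free energy 67.4 kcal/mol: this step's correction comes to +9.2 kcal/mol. By itself the entropy term is +11.2 kcal/mol: two molecules that moved freely are one unit at the saddle point, and that motion is now vibration. Four in five of 109 counted steps of the class show a correction from +9.4 kcal/mol to +12.7 kcal/mol, median +10.8 kcal/mol; this step's correction lies under that range. With 10.8 kcal/mol added, the electronic barrier met the barrier in free energy within 1.9 kcal/mol in at least four of five counted steps; the same serves for a further step of the class. Tried on this step: 58.2 kcal/mol and 10.8 kcal/mol add up to 69.0 kcal/mol; the calculation gives 67.4 kcal/mol: 1.6 kcal/mol off, inside the margin; the margin is the greater distance from the median to an end of the range, so a step past the end nearer the median may still fall inside it.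

How often such an estimate holds was counted on some computed cases of the class; for further cases it may hold less often.

On the same geometries the more reliable ωB97M-V/def2-TZVP gives this step an electronic barrier of 67.3 kcal/mol.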